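Bonds to break in `CC(C)O[C@H]1C[C@:7]2(C)[N:9]=[N:5][C@H:6]1[N:1]=[N:8]2>>CC(C)O[C@H]1C[C:7](C)=[N:9][N:5]=[CH:6]1.[N:1]#[N:8]`: C7-N8 and N1-C6, and no pair of atoms gets a new bond between them. The reactant `CC(C)O[C@H]1C[C@:7]2(C)[N:9]=[N:5][C@H:6]1[N:1]=[N:8]2` is a bicycle of three two-atom bridges strung between the bridgeheads C7 and C6. One bridge is N5-N9, drawn as a double bond. A second is N8-N1, also drawn as a double bond. The third is all carbon: a methylene group on the C7 side and, on the C6 side, a ring carbon that carries an isopropoxy group through its oxygen. Any two bridges close a six-membered ring with the bridgeheads. The products are the ring `C[C:7]1=[N:9][N:5]=[CH:6][C@@H](OC(C)C)C1` and dinitrogen, `N#N`. That ring has six ring atoms: C7, N9, N5, C6, the isopropoxy-bearing carbon and the methylene carbon.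

The step drawn here, read from left to right, is a retro-Diels-Alder loss of dinitrogen from the bicyclic adduct of an azine and an alkene.

Now the atoms one by one. C7 starts with bonds to its methyl carbon, the methylene carbon, N9 and N8. C6 starts with bonds to N5, N1, the isopropoxy-bearing carbon and one hydrogen. Cutting C7-N8 and N1-C6 frees the N1 and N8 pair from the bicycle. N8-N1 ends as the triple bond of dinitrogen. In the ring that stays, C7-N9 rises to a double bond and C6-N5 rises to a double bond, while N5-N9 drops to a single bond. The chain C7, N9, N5, C6 then has a double bond at each end and a single bond in the middle.

What the reacting atoms carry, as drawn: C7 bears a methyl group and C6 bears a hydrogen. The methylene group stands next to C7, and the isopropoxy-bearing carbon stands next to C6, so the oxygen sits one carbon away from C6. No bond of the isopropoxy group changes in the drawing. C7 and C6 are stereocentres in the reactant. In the ring product each is doubly bonded to nitrogen, and the isopropoxy-bearing carbon is the one stereocentre left.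

A bond's progress is the share made of its change in Wiberg bond order from end to end of the path; the energies, electronic, in the gas phase, at B3LYP-D3(BJ)/def2-SVP, count from the minimum at the reactant end of the path. 8.9 kcal/mol up to the saddle point, -35.3 kcal/mol from end to end of the path. At the saddle point C7-N8 measures 1.83 Å (bond order 0.54) and N1-C6 measures 1.78 Å (bond order 0.59). At the saddle point the two breaking bonds have come 42% of their way on the mean; its class, 376 steps computed alike, has a median of 39%, with eight of ten from 36% to 42%: this step lies at the upper edge of that span, within a point of its end. Halved at the median of their reaction energies, -35.3 kcal/mol, these steps show a median of 38% at the saddle points of the more downhill half and of 39% in the other half: within a point of each other: in this class the two halves do not part; this step is of the more downhill half. Beside two other classes computed alike, from the most downhill on, each with its median reaction energy and the median of how far the bonds have come at its saddle points: this step's class, 376 steps: -35.3 kcal/mol, 39%; a [3,3]-sigmatropic rearrangement of an allylic imidate to an amide (the Overman type), 221 steps: -20.4 kcal/mol, 44%; a cheletropic loss of sulfur dioxide from a 3-sulfolene to a diene, 495 steps: +1.0 kcal/mol, 54%. A next step of this step's class has 3 points to allow for around the class's median: eight of ten or more of its steps keep within that. At the more reliable ωB97M-V/def2-TZVP the median reaction energy for the cheletropic loss of sulfur dioxide from a 3-sulfolene to a diene would be about +14 kcal/mol in place of +1.0 kcal/mol.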